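Start where nothing has happened yet. Two separate molecules lie side by side: `C[N:1]=[C:6]=O`, in which N1 carries a methyl group and is doubly bonded to C6, which in turn is doubly bonded to an oxygen atom; and `C/[CH:9]=[CH:5]\N`, an alkene whose C5 carries an amino group and whose C9 carries a methyl group. The product is `C[N:1]1[C:6](=O)[C@H:5](N)[C@@H:9]1C`. Reading one drawing against the other tells what has to be done. C6-C5 forms. N1-C9 forms. The double bond N1-C6 drops to a single bond, and the double bond C5-C9 drops to a single bond. The carbon-oxygen double bond is drawn the same on both sides. N1, C6, C5 and C9 end up as the four members of a ring, and the reacting atoms at the transition state form a ring of four atoms as well.

That much is bookkeeping, and a sceptic wants to know what the drawings leave open. How high does the energy stand along the way? Where on the path does the transition state lie? Do the two new bonds appear together, or one after the other?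

None of these questions can be put properly until the terms are fixed. For the energies, energies are given in electronic energy at B3LYP-D3(BJ)/def2-SVP in the gas phase, unless something else is named, and a barrier is counted from the complex of the two partners. For the bonds, by bond order is meant the Wiberg bond order in the IAO basis, by charge the IAO charge.

Now the path can be walked from the reactant end. What has to be known at its beginning is how the two pairs of atoms that are to be joined stand apart, and what the energy is there. The calculation gives a point for this: 1% into the stretch of the path in which the bonds change, the electronic energy at B3LYP-D3(BJ)/def2-SVP in the gas phase stands at 22.8 kcal/mol above the complex of the two partners; C6-C5 is 2.39 Å long (bond order 0.08), N1-C9 is 2.69 Å long (0.01).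

The next thing to look at is the middle of the stretch. Again the two distances, C6 to C5 and N1 to C9, are the quantities to read, each with its bond order, and the energy beside them. There, 50% into that stretch the energy stands at 44.4 kcal/mol; C6-C5 is 1.65 Å long (bond order 0.71), N1-C9 is 2.33 Å long (0.31).

Is that point the top, or does the top lie elsewhere? According to the calculation, the transition state lies at 47% of the stretch of the path in which the bonds change.

How high is the top, then? The calculation puts it at a 44.5 kcal/mol barrier in electronic energy above the complex of the two partners at B3LYP-D3(BJ)/def2-SVP in the gas phase. A sceptic asks at once whether one method alone is being trusted; on the same geometries the calculation gives a 42.3 kcal/mol barrier in electronic energy above the complex of the two partners at ωB97M-V/def2-TZVP//B3LYP-D3(BJ)/def2-SVP in the gas phase.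

One question remains, that of the sequence of the two new bonds. It needs a measure taken over the whole path. On that measure, C6-C5 reaches half of its change at 36% of the stretch of the path in which the bonds change, and N1-C9 reaches half of its change at 64% of that stretch. As for the sequence itself, along the path N1-C9 lags behind C6-C5.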